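The forecaster's opening thought concerned the chain of three nitrogens in `COC(=O)[N-:9]/[N+:6](C)=[N:5]/C.C1CC1[C:7]#[CH:1]>>COC(=O)[N:9]1[N:6](C)[N:5](C)[CH:1]=[C:7]1C1CC1`. As drawn, from left to right, this step is a 1,3-dipolar cycloaddition of an azimine to an alkyne. Partner A is `C/[N:5]=[N+:6](\C)[N-:9]C(=O)OC`, which bears N5, N6 and N9, and partner B is `[CH:1]#[C:7]C1CC1`, which bears C1 and C7. In partner A, N9 at one end bears the formal negative charge and the ester group, N6 in the middle bears the formal positive charge and a methyl group, and N5 at the other end bears a methyl group. In partner B, the triple bond joins C7, which bears the cyclopropyl group, to C1, which bears hydrogen. Two bonds form, N5-C1 and N9-C7, and they close a five-membered ring.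

The forecaster reasoned that the two ends of the dipole were unequal. It reasoned that the ester group should draw electron density out of N9 and make that nitrogen a weaker nucleophile. N5 should then be the richer and more open end, and it should reach for the terminal carbon C1. The forecaster judged C1 to be the more electrophilic of the two alkyne carbons, which is probably a mistake, since the cyclopropyl group is a donor and should make C1 the more nucleophilic one. The forecaster expected N5-C1 to be the shorter of the two forming bonds at the transition state, with N9-C7 the longer.

For the barrier, two considerations were expected to count. The forecaster reasoned that a dipole of this kind should be reactive by nature, since its end atoms should already carry charge and its shape should already lean toward the ring. The forecaster assumed that the alkyne would receive no strong polar help, since a cyclopropyl group should be only a mild donor. The forecaster guessed a single figure for the barrier from these two points. Two strong sigma bonds built from a pi bond and a charge-separated dipole should release much energy, and that release should shift the transition state toward the reactant side. The forecaster therefore expected an early transition state with long forming bonds.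

Each of these matters can now be taken up on the computed path, and its overall shape is the place to start. The path has a single stage, and its saddle point has a single imaginary frequency of 367i cm-1. The next question concerns the two forming bonds, and the optimised structure has N5-C1 at 2.07 Å at the transition state. The forecast of 2.20 Å for N5-C1 is 0.13 Å longer than the calculated value and counts as a hit. Across the ring, the same structure has N9-C7 at 2.31 Å. The forecast of 2.42 Å for N9-C7 is 0.11 Å longer than the calculated value and counts as a hit. The finished ring carries N5-C1 at 1.40 Å at the product end of the path and N9-C7 at 1.45 Å.

Distances alone leave open how far the bonding has gone. The bond orders are of Wiberg's kind, in the IAO basis and the charges are IAO charges, at B3LYP-D3(BJ)/def2-SVP. On that measure the saddle point carries N5-C1 with a bond order of 0.36 at the transition state and N9-C7 with a bond order of 0.25. The bonds inside the two partners stand at N5-N6 with a bond order of 1.34, N6-N9 with a bond order of 1.24 and C1-C7 with a bond order of 2.46. Set against the whole path, N5-C1 stands at 33% of its change in bond order, and N9-C7 stands at 25% of its change in bond order. The two forming bonds have made 29% of their change in bond order on average. On the position of the saddle point along the path, the blind forecast that the transition state would be early holds: the saddle point is early.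

The frontier orbitals of the separate partners come next. Partner A has the HOMO of partner A at -6.2 eV at B3LYP-D3(BJ)/def2-SVP and the LUMO of partner A at -1.3 eV at B3LYP-D3(BJ)/def2-SVP. Partner B has the HOMO of partner B at -6.8 eV at B3LYP-D3(BJ)/def2-SVP and the LUMO of partner B at 0.9 eV at B3LYP-D3(BJ)/def2-SVP. The gap from the HOMO of partner A to the LUMO of partner B at B3LYP-D3(BJ)/def2-SVP, 7.1 eV, is larger than the gap from the HOMO of partner B to the LUMO of partner A at B3LYP-D3(BJ)/def2-SVP, 5.6 eV.

Energies remain to be considered, and their convention comes before any value. Here, what follows is electronic energy at ωB97M-V/def2-TZVP on geometries from B3LYP-D3(BJ)/def2-SVP in the gas phase wherever nothing else is named, with each barrier counted from the separated molecules. Between the two ends of the path stands a reaction energy in electronic energy between the separate, relaxed molecules of the two sides at ωB97M-V/def2-TZVP//B3LYP-D3(BJ)/def2-SVP in the gas phase that comes to -62.6 kcal/mol. The saddle point itself can be taken apart into what each partner pays and what the pair recovers. The 11.8 kcal/mol of electronic energy to distort partner A, the 9.2 kcal/mol of electronic energy to distort partner B and the electronic interaction energy of -15.1 kcal/mol between them add up to the barrier of 5.9 kcal/mol in electronic energy above the separated molecules at B3LYP-D3(BJ)/def2-SVP in the gas phase. Going from the gas phase to the SMD (solvation model based on density) continuum model of toluene at B3LYP-D3(BJ)/def2-SVP, in electronic energy, raises the barrier, counted from the separated molecules, by 1.6 kcal/mol. Going from the gas phase to the SMD (solvation model based on density) continuum model of acetonitrile at B3LYP-D3(BJ)/def2-SVP, in electronic energy, raises the barrier, counted from the separated molecules, by 3.3 kcal/mol. The remaining question is how high the barrier stands across the methods applied to these geometries. With the saddle point and the minima on both sides kept as optimised at B3LYP-D3(BJ)/def2-SVP, the barrier in electronic energy above the separated molecules in the gas phase comes to 5.9 kcal/mol at B3LYP-D3(BJ)/def2-SVP, 10.3 kcal/mol at M06-2X/6-311+G(d,p), 9.5 kcal/mol at PBE0-D3(BJ)/def2-TZVP, 9.4 kcal/mol at ωB97X-D/def2-SVP and 11.9 kcal/mol at ωB97M-V/def2-TZVP. The blind forecast of 16.0 kcal/mol for the barrier in electronic energy above the separated molecules at ωB97M-V/def2-TZVP//B3LYP-D3(BJ)/def2-SVP in the gas phase lies 4.1 kcal/mol over the calculated value.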